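`C[Si](C)(C)[C:5]1=[CH:8][C:4](=O)[C@@H:3]1C#N`

Let us stand at the board and read the left-hand structure first. The ring has four atoms: C3, C4, C5 and C8. C5 carries the trimethylsilyl group, C3 carries the cyano group and a hydrogen, C8 carries a hydrogen, and C4 is the carbonyl carbon between C8 and C3. Here is the whole step: `C[Si](C)(C)[C:5]1=[CH:8][C:4](=O)[C@@H:3]1C#N>>C[Si](C)(C)/[C:5]([CH:8]=[C:4]=O)=[CH:3]/C#N`. The step drawn here, read from left to right, is an electrocyclic ring opening of a cyclobutenone to a vinylketene. Comparing the two sides, we see that C4-C3 breaks. C4-C8 rises to a double bond, C5-C3 rises to a double bond, and C8-C5 drops to a single bond.

From these structures one would expect the four-membered ring to give back energy as it opens. The forecaster reasoned that the lost carbon-carbon bond and the high-energy ketene would work against that gain. The forecaster thought the cyano group and the silyl group should help the product side, but it still expected a product slightly above the reactant. The forecaster argued that the conjugation developing toward the product should ease the saddle point, and that the cyano group on C3 should do the same.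

How high is the climb, then? To speak of heights we need one convention: barriers are counted from the minimum at the reactant end of the path; unless something else is named they are given in electronic energy, in the gas phase, at ωB97M-V/def2-TZVP//B3LYP-D3(BJ)/def2-SVP. The calculation gives a barrier of 26.1 kcal/mol in electronic energy above the minimum at the reactant end of the path at ωB97M-V/def2-TZVP//B3LYP-D3(BJ)/def2-SVP in the gas phase. The blind forecast of 27.0 kcal/mol for the barrier in electronic energy above the minimum at the reactant end of the path at ωB97M-V/def2-TZVP//B3LYP-D3(BJ)/def2-SVP in the gas phase lies 0.9 kcal/mol over the calculated value and counts as a hit.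

That number is the bare electronic energy, and we can go on from it one kind of energy at a time. Zero-point energy is the vibrational energy that a molecule keeps even in its lowest state. With that term taken in, we arrive at a barrier of 24.5 kcal/mol in electronic energy with zero-point energy above the minimum at the reactant end of the path at ωB97M-V/def2-TZVP//B3LYP-D3(BJ)/def2-SVP in the gas phase. Enthalpy comes next, with a barrier of 24.6 kcal/mol in enthalpy above the minimum at the reactant end of the path at ωB97M-V/def2-TZVP//B3LYP-D3(BJ)/def2-SVP in the gas phase. Free energy brings us to a barrier of 24.4 kcal/mol in free energy (harmonic, 1 atm) above the minimum at the reactant end of the path at ωB97M-V/def2-TZVP//B3LYP-D3(BJ)/def2-SVP in the gas phase. Treating the low modes differently, we write a barrier of 24.4 kcal/mol in free energy (low modes after Grimme, 1 atm) above the minimum at the reactant end of the path at ωB97M-V/def2-TZVP//B3LYP-D3(BJ)/def2-SVP in the gas phase. Changing the standard state brings a barrier of 24.4 kcal/mol in free energy (harmonic, 1 M) above the minimum at the reactant end of the path at ωB97M-V/def2-TZVP//B3LYP-D3(BJ)/def2-SVP in the gas phase, and with both changes we stand at a barrier of 24.4 kcal/mol in free energy (low modes after Grimme, 1 M) above the minimum at the reactant end of the path at ωB97M-V/def2-TZVP//B3LYP-D3(BJ)/def2-SVP in the gas phase.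

Now we keep the same three geometries and change only the method. With the saddle point and the minima on both sides kept as optimised at B3LYP-D3(BJ)/def2-SVP, the barrier in electronic energy above the minimum at the reactant end of the path in the gas phase comes to 23.0 kcal/mol at B3LYP-D3(BJ)/def2-SVP, 23.2 kcal/mol at B3LYP-D3(BJ)/6-31G(d), 24.2 kcal/mol at PBE0-D3(BJ)/def2-TZVP and 26.1 kcal/mol at ωB97M-V/def2-TZVP. We can also take the level of the geometries as our reference. In electronic energy in the gas phase, the change from B3LYP-D3(BJ)/def2-SVP to B3LYP-D3(BJ)/6-31G(d)//B3LYP-D3(BJ)/def2-SVP moves the barrier, counted from the minimum at the reactant end of the path, by 0.3 kcal/mol, which counts as about the same. In electronic energy in the gas phase, the change from B3LYP-D3(BJ)/def2-SVP to PBE0-D3(BJ)/def2-TZVP//B3LYP-D3(BJ)/def2-SVP raises the barrier, counted from the minimum at the reactant end of the path, by 1.2 kcal/mol.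

Last, we surround the saddle point and the minima with a continuum, using two models for each of two solvents. Going from the gas phase to a conductor-like polarizable continuum model of acetonitrile at B3LYP-D3(BJ)/def2-SVP, in electronic energy, moves the barrier, counted from the minimum at the reactant end of the path, by 0.9 kcal/mol, which counts as about the same, and going from the gas phase to the SMD (solvation model based on density) continuum model of acetonitrile at B3LYP-D3(BJ)/def2-SVP, in electronic energy, moves the barrier, counted from the minimum at the reactant end of the path, by 0.5 kcal/mol, which counts as about the same. Then the second solvent: going from the gas phase to a conductor-like polarizable continuum model of toluene at B3LYP-D3(BJ)/def2-SVP, in electronic energy, moves the barrier, counted from the minimum at the reactant end of the path, by 0.4 kcal/mol, which counts as about the same, and going from the gas phase to the SMD (solvation model based on density) continuum model of toluene at B3LYP-D3(BJ)/def2-SVP, in electronic energy, moves the barrier, counted from the minimum at the reactant end of the path, by 0.0 kcal/mol, which counts as about the same.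

Where does the step lead? The geometry's own level gives a -8.1 kcal/mol reaction energy in electronic energy between the minima at the two ends of the path at B3LYP-D3(BJ)/def2-SVP in the gas phase. The opening ends with a -4.6 kcal/mol reaction energy in electronic energy between the minima at the two ends of the path at ωB97M-V/def2-TZVP//B3LYP-D3(BJ)/def2-SVP in the gas phase. The blind forecast of 4.0 kcal/mol for the reaction energy in electronic energy between the minima at the two ends of the path at ωB97M-V/def2-TZVP//B3LYP-D3(BJ)/def2-SVP in the gas phase lies 8.6 kcal/mol over the calculated value.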